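In `[H]/N=[C:1](/C)[CH2:8][N:7]=[O:5]>>[H]/N=[C:1](/C)[N+:7]([O-:5])=[CH2:8]` C1-N7 forms and C8-C1 breaks. In this step, as in every member of its class, a carbon-nitrogen bond forms, a carbon-carbon bond breaks, a carbon-nitrogen single bond becomes a double bond and a nitrogen-oxygen double bond becomes a single bond; the members are steps that start from one molecule, all from a public data set and recomputed here. In the steps of one class the same bonds change and the same ones share an atom; the members have at most 8 non-hydrogen atoms. The reactant is a small open chain that carries no formal charges. C1 is an imine carbon: it has a double bond to a nitrogen carrying one hydrogen, and it also bears a methyl group. Its third neighbour is C8, a methylene carbon with two hydrogens. C8 is joined by a single bond to N7, a nitroso nitrogen with a double bond to O5. In this molecule C1 and N7 are linked through C8 alone. In the step, the imine carbon passes from C8 to N7. N7-O5 drops to a single bond and C8-N7 rises to a double bond. At the saddle point three of the four labelled atoms form a ring, and the fourth lies outside it. The product is a nitrone: N7 now holds the imine carbon C1, a double bond to the methylene C8 and a single bond to O5, with a formal positive charge on N7 and a formal negative charge on O5. The two barriers are taken from the minimum at the reactant end of the path; one level serves throughout, B3LYP-D3(BJ)/def2-SVP in the gas phase, for geometries and harmonic frequencies too; in this class one molecule passes through the saddle point. A barrier with zero-point energy is the electronic barrier plus the change in the energy that vibrations retain at absolute zero. -2.1 kcal/mol: that is the correction of this step, whose barrier is 41.3 kcal/mol in electronic energy and 39.2 kcal/mol with zero-point energy. Counted over 31 of the class's steps, the correction has a median of -1.7 kcal/mol; the middle four fifths reach from -2.4 kcal/mol to -1.0 kcal/mol; the step told here lies inside that range. Taking 1.7 kcal/mol off the electronic barrier of each of these steps gave the one with zero-point energy to within 0.7 kcal/mol in at least four cases in five: the margin to keep. Here: 41.3 kcal/mol less 1.7 kcal/mol leaves 39.6 kcal/mol, against 39.2 kcal/mol computed: 0.4 kcal/mol apart, inside the margin.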